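I begin with the drawing: `CC[N+:4](=[CH2:1])[O-:8].C1COC(C[C:9]#[CH:6])O1>>CC[N:4]1[CH2:1][CH:6]=[C:9](CC2OCCO2)[O:8]1`. N4 carries an ethyl group and the formal plus charge. O8 carries the formal minus charge. C1 is a methylene end bonded to N4. On the other partner, C6 is the terminal alkyne carbon with its one hydrogen. C9 carries a methylene group, and that methylene links to a ring of five atoms with two oxygens in it.

Now the bonds. C1-C6 forms. O8-C9 forms. C1-N4 drops to a single bond. C6-C9 is drawn triple on the left and double on the right. In the product, a ring of five atoms has closed.

The step drawn here, read from left to right, is a 1,3-dipolar cycloaddition of a nitrone to an alkyne.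

I fix the geometry next. The saddle point and the minima on both sides were optimised at B3LYP-D3(BJ)/def2-SVP. At that saddle point the reacting atoms form a ring of five atoms. Every other level I use is a single point on those geometries.

Two questions stay open. How high is the barrier at each level? What reaction energy goes with it?

Energies are given in electronic energy at B3LYP-D3(BJ)/def2-SVP in the gas phase and a barrier is counted from the separated molecules, unless something else is named. I take the geometry's own level as my reference. There the step has a barrier that comes to 5.3 kcal/mol in electronic energy above the separated molecules at B3LYP-D3(BJ)/def2-SVP in the gas phase. The step also carries a -52.3 kcal/mol reaction energy in electronic energy between the separate, relaxed molecules of the two sides at B3LYP-D3(BJ)/def2-SVP in the gas phase.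

I change the basis set. What comes out? On the same geometries the step has a barrier that comes to 4.8 kcal/mol in electronic energy above the separated molecules at B3LYP-D3(BJ)/6-31G(d)//B3LYP-D3(BJ)/def2-SVP in the gas phase. Beside it stands a -54.0 kcal/mol reaction energy in electronic energy between the separate, relaxed molecules of the two sides at B3LYP-D3(BJ)/6-31G(d)//B3LYP-D3(BJ)/def2-SVP in the gas phase. I note the shift: set against B3LYP-D3(BJ)/def2-SVP, B3LYP-D3(BJ)/6-31G(d)//B3LYP-D3(BJ)/def2-SVP moves the barrier, counted from the separated molecules, by 0.5 kcal/mol: the two values count as about the same; both barriers are in electronic energy in the gas phase.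

I stay on that basis set and change the functional. On those geometries I now get a barrier that comes to 12.4 kcal/mol in electronic energy above the separated molecules at B3LYP/6-31G(d)//B3LYP-D3(BJ)/def2-SVP in the gas phase. The step now carries a -47.7 kcal/mol reaction energy in electronic energy between the separate, relaxed molecules of the two sides at B3LYP/6-31G(d)//B3LYP-D3(BJ)/def2-SVP in the gas phase. Again I write down the shift: set against B3LYP-D3(BJ)/def2-SVP, B3LYP/6-31G(d)//B3LYP-D3(BJ)/def2-SVP raises the barrier, counted from the separated molecules, by 7.1 kcal/mol; both barriers are in electronic energy in the gas phase.

Another functional on that basis set comes next. What comes out there? The answer is a barrier that comes to 7.2 kcal/mol in electronic energy above the separated molecules at M06-2X/6-31G(d)//B3LYP-D3(BJ)/def2-SVP in the gas phase. With it comes a -58.0 kcal/mol reaction energy in electronic energy between the separate, relaxed molecules of the two sides at M06-2X/6-31G(d)//B3LYP-D3(BJ)/def2-SVP in the gas phase. On to the shift: set against B3LYP-D3(BJ)/def2-SVP, M06-2X/6-31G(d)//B3LYP-D3(BJ)/def2-SVP raises the barrier, counted from the separated molecules, by 1.9 kcal/mol; both barriers are in electronic energy in the gas phase.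

Two levels remain, and I take the one on the geometry's basis set next. Here I read a barrier that comes to 8.1 kcal/mol in electronic energy above the separated molecules at ωB97X-D/def2-SVP//B3LYP-D3(BJ)/def2-SVP in the gas phase. The other end of the step gives a -57.5 kcal/mol reaction energy in electronic energy between the separate, relaxed molecules of the two sides at ωB97X-D/def2-SVP//B3LYP-D3(BJ)/def2-SVP in the gas phase. I record the shift: set against B3LYP-D3(BJ)/def2-SVP, ωB97X-D/def2-SVP//B3LYP-D3(BJ)/def2-SVP raises the barrier, counted from the separated molecules, by 2.8 kcal/mol; both barriers are in electronic energy in the gas phase.

One level is left. On the same geometries it gives a barrier that comes to 11.6 kcal/mol in electronic energy above the separated molecules at ωB97X-D/6-311+G(d,p)//B3LYP-D3(BJ)/def2-SVP in the gas phase. The step here carries a -50.4 kcal/mol reaction energy in electronic energy between the separate, relaxed molecules of the two sides at ωB97X-D/6-311+G(d,p)//B3LYP-D3(BJ)/def2-SVP in the gas phase. One shift is left to write down: set against B3LYP-D3(BJ)/def2-SVP, ωB97X-D/6-311+G(d,p)//B3LYP-D3(BJ)/def2-SVP raises the barrier, counted from the separated molecules, by 6.3 kcal/mol; both barriers are in electronic energy in the gas phase.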